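What happens to the bonds in `C[N-:7][N+:3]#[C:9]C(F)(F)F.C/[CH:4]=[CH:8]/C>>C[N:7]1[N:3]=[C:9](C(F)(F)F)[C@@H:4](C)[C@@H:8]1C`, and how high is the barrier?

The bonds to make are C9-C4 and N7-C8. As drawn, from left to right, this step is a 1,3-dipolar cycloaddition of a nitrile imine to an alkene.

Take the two molecules one at a time. The nitrile imine `C[N-:7][N+:3]#[C:9]C(F)(F)F` has a chain of three atoms that matter here: N7, N3 and C9. N7 carries a methyl group and the formal negative charge. N3 carries the formal positive charge and has no substituent; it is joined to N7 by a single bond and to C9 by a triple bond. C9 carries the trifluoromethyl group.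

The alkene `C/[CH:4]=[CH:8]/C` is a chain of four carbons with the double bond between C4 and C8. Each of these two atoms bears one hydrogen and one methyl group, and the two methyl groups stand trans across the double bond as drawn.

Now the changes, end by end. The carbon end of the nitrile imine meets C4, and C9-C4 forms. The nitrogen end meets C8, and N7-C8 forms. C9-N3 drops to a double bond, and C4-C8 drops to a single bond. No atom leaves, and the two nitrogens stay joined.

The product `C[N:7]1[N:3]=[C:9](C(F)(F)F)[C@@H:4](C)[C@@H:8]1C` is a neutral five-membered ring of N7, N3, C9, C4 and C8, with both formal charges gone. N7 keeps its methyl group and now has C8 as a new neighbour, C9 keeps the trifluoromethyl group and is doubly bonded to N3, and C4 and C8 are stereocentres, each bearing a hydrogen and a methyl group.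

In this class two molecules meet at the saddle point; level, geometries and harmonic frequencies: B3LYP-D3(BJ)/def2-SVP, gas phase; both barriers count from the separated molecules. Zero-point energy is what a molecule's vibrations keep at absolute zero; a barrier takes in its change from starting point to saddle point. This reaction's barrier: 2.1 kcal/mol in electronic energy, 2.8 kcal/mol with zero-point energy; the correction is +0.7 kcal/mol. In the 176 reactions counted for this class the median correction is +1.4 kcal/mol, four in five from +0.8 kcal/mol to +1.6 kcal/mol. Among these reactions a correction of +1.4 kcal/mol brought the electronic barrier to the one with zero-point energy, within a margin of 0.6 kcal/mol, in at least four cases in five. Here: 2.1 kcal/mol plus 1.4 kcal/mol makes 3.5 kcal/mol, against 2.8 kcal/mol computed: 0.7 kcal/mol apart, outside the margin.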